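Start with the drawing, `C[C@H]1C[C@H:4]1[CH:5]=O>>C[C@H]1C[C:4]1=[C:5]=O.[H][H]`: a formyl group sits on a cyclopropane ring, and a ring carbon next to it carries a methyl group. The class of this step gathers steps that start from one molecule, drawn from two public data sets and recomputed at one level, in each of which, as here, a hydrogen-hydrogen bond forms, two carbon-hydrogen bonds break and a carbon-carbon single bond becomes a double bond. For the class it counts which bonds change and which of them share an atom, nothing else in the molecule; no member has more than 9 non-hydrogen atoms. The reactant `C[C@H]1C[C@H:4]1[CH:5]=O` is an aldehyde. Its carbonyl carbon, C5, bears the oxygen, the hydrogen H5 and the ring carbon C4. C4 bears H4 and is bonded to two ring neighbours: a methylene carbon and the carbon with the methyl group. The two hydrogens that matter stand on neighbouring carbons, one at each end of C4-C5. C5-H5 and C4-H4 break in the same step, and H4-H5 forms. At the saddle point the reacting atoms C4, C5, H5 and H4 make a ring of four atoms. One product is dihydrogen, `[H][H]`. The other, `C[C@H]1C[C:4]1=[C:5]=O`, is a ketene: C4-C5 rises to a double bond, and neither C4 nor C5 bears a hydrogen any more. C4 is a stereocentre in the reactant as drawn and is none in the ketene. B3LYP-D3(BJ)/def2-SVP for energies, geometries and harmonic frequencies alike, an ideal gas at 298.15 K and 1 atm; in this class one molecule passes through the saddle point, and barriers count from the minimum at the reactant end of the path. From electronic to Gibbs free energy a barrier adds three changes: zero-point energy, thermal enthalpy, and entropy times minus the temperature. In electronic energy the barrier is 89.4 kcal/mol, in free energy 82.7 kcal/mol: this step's correction comes to -6.7 kcal/mol. -0.1 kcal/mol is the entropy term by itself: translation and nearly all rotation of the single molecule carry through to the saddle point unchanged. Counted over 87 of the class's steps, the correction has a median of -6.6 kcal/mol; the middle four fifths reach from -7.8 kcal/mol to -5.6 kcal/mol; the step told here lies inside that range. The rule to carry over: electronic barrier less 6.6 kcal/mol gives the barrier in free energy, within 1.2 kcal/mol for at least four in five counted steps. Here: 89.4 kcal/mol less 6.6 kcal/mol leaves 82.8 kcal/mol, against 82.7 kcal/mol computed: 0.1 kcal/mol apart, inside the margin.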